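Here is the step on our board: `[Rh+2:4]<-1<-2<-3<-4(<-[c]5([c]4([c]3([c]1([c-]52C)C)C)C)C)([O:6]C(=[O:2])C)<-[n:1]1c(cc(C(=O)O)c2c1ccc(C(C)C)c2)-c1nccc[cH:5]1>>[Rh+2:4]<-1<-2<-3<-45(<-[n:1]6c7c(cc(C(C)C)cc7)c(C(O)=O)cc6-c6[c:5]5cccn6)(<-[c-]5([c]4([c]3([c]1([c]52C)C)C)C)C)<-[O:6]=C(C)[OH:2]`

We begin at the isopropyl group on the benzo ring of the quinoline, pass the carboxylic acid on its other ring, and arrive at N1, which lends its electrons to Rh4. On the carbon next to N1 hangs a pyridine ring, and C5, carrying H5, is the ring carbon beside that junction. The ligands of Rh4 at the start include pentamethylcyclopentadienyl and acetate. O6 sits on the metal, and O2 is the carbonyl oxygen of that group, bonded to no metal. At the start C5 touches Rh4, though no bond is drawn. The step is a carbon-hydrogen cleavage at rhodium in which a bound carboxylate takes the hydrogen. By the drawing, Rh4-C5 and H5-O2 form, and C5-H5 breaks. Both energies and geometries were produced by the neural network potential OrbMol v2.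

The forecaster saw the drawing, the type of step and a note on the start, and no number. The forecaster reasoned that N1 held the substrate on the cationic metal while the pyridine ring presented C5 and H5 to the rhodium, and that O2, free of the metal, could serve as an internal base. With C5 already touching Rh4, much of the cost of opening a site had been paid, and the forecaster therefore looked for a small barrier. The forecaster judged H5 fairly acidic on an electron-poor ring, and weighed the electron-rich ring on the metal, which tempered its pull, against the positive charge, which still polarised the bond. The forecaster allowed a little strain from the peri hydrogen of the quinoline crowding the metal, partly relieved as the metallacycle formed. The forecaster took the end to lie moderately downhill, the strong metal-aryl bond being offset in part by a strained chelate and a weak carbonyl donor. The forecaster pictured a saddle point late in metal-carbon bonding, with H5 shared between C5 and O2.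

We turn to the calculation. OrbMol v2 imitates ωB97M-V/def2-TZVPD, and a small network taught at that level on similar steps corrected its electronic energies. The complex is a cation with one charge, taken without a counterion. The barrier starts from the form with one free carboxylate arm, not from the chelate. Values are gas-phase electronic energy, measured from the first minimum. We find a saddle point 5.8 kcal/mol above the start. A single starting conformer stands behind the barrier. The guess for the barrier, 8.0 kcal/mol, was 2.2 kcal/mol too high. The step ends 9.9 kcal/mol below its start. For the end minus the start the guess was -5.0 kcal/mol, 4.9 kcal/mol too high. Our profile also holds a barrier that comes to 15.7 kcal/mol for the way back. Zero-point energy is not part of the electronic energies, and a hydrogen moves in this step.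

Now the geometry, starting with the bond being made. At the transition state Rh4-C5 comes to 2.23 Å; it is 2.61 Å at the start and 2.04 Å at the end. The guess of 2.21 Å for Rh4-C5 at the saddle point lay 0.02 Å too short. Then the hydrogen in transit. C5-H5 is 1.10 Å at the start and 1.33 Å at the saddle point. The guess of 1.33 Å for C5-H5 at the transition state met the computed value. H5-O2 is 1.33 Å at the saddle and 0.98 Å at the end. The angle C5-H5-O2 measures 165° at the saddle. Rh4-O6 goes from 2.04 Å through 2.10 Å in the transition structure to 2.17 Å. The angle N1-Rh4-C5 is 77° at the saddle point and 78° at the end. At the transition state the angle O6-Rh4-C5 comes to 101°. The other steps of the cycle were left out.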